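On `C[C:3]1=[CH:1][C:4](=O)[C@:8]1(C)c1ccoc1` the groups can be read straight off the drawing. C8 carries a methyl group and a furan ring, and the furan is joined through a carbon that has no bond to the ring oxygen. C8 has no hydrogen, and it is the one stereocentre in the molecule. C3 carries the other methyl group. C1 carries a single hydrogen. C4 is the carbonyl carbon, with its oxygen and no other group on it. The skeleton is a four-membered carbon ring with one double bond inside it and a carbonyl group on it. Going round that ring, C4 stands between C1 and C8, and C3 stands between C1 and C8 on the other side. The carbon with the furan ring is therefore bonded directly to the carbonyl carbon.

The reaction as drawn is `C[C:3]1=[CH:1][C:4](=O)[C@:8]1(C)c1ccoc1>>C/[C:3]([CH:1]=[C:4]=O)=[C:8](\C)c1ccoc1`. The ring opens at C4-C8: that bond breaks. The other three ring bonds stay in place and change their order: C4-C1 rises to a double bond, C3-C8 rises to a double bond, and C1-C3 drops to a single bond. The product, `C/[C:3]([CH:1]=[C:4]=O)=[C:8](\C)c1ccoc1`, is an open chain, and the furan ring is the only ring left in it. C4 is now the middle carbon of a ketene end, with double bonds to C1 and to its oxygen. C1 keeps its hydrogen and links that ketene end to C3. C3 keeps its methyl group. C8 keeps its methyl group and the furan ring, and it is no longer a stereocentre. The double bond between C3 and C8 is drawn with the two methyl groups on one side, which puts the furan ring on the same side as the ketene arm.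

45 reactions that we have computed ourselves make up a card of this reaction's class: each, as drawn, an electrocyclic ring opening of a cyclobutenone to a vinylketene, each with a path that joins its two ends; all of them are computed here along the path that forms the new stereogenic double bond in the (Z) form, start from a cyclobutenone with a group at position 4, and have an aryl or hetaryl group as their varied group; the same holds of this reaction, which is not one of them. The level is ωB97M-V/def2-TZVP//B3LYP-D3(BJ)/def2-SVP in the gas phase, the energies are electronic, and a barrier counts from the minimum at the reactant end of the path. On the card the middle eight tenths of the barriers run from 21.7 kcal/mol to 32.7 kcal/mol, around a median of 26.0 kcal/mol: that median is the estimate for this reaction. The card's test on itself: each member is left out in turn and given the median of the others; the mean absolute error is 3.2 kcal/mol, and 42% of the estimates lie within two kcal/mol. Calculated, this reaction's barrier is 31.2 kcal/mol. Against the card's middle eight tenths this barrier lies inside the span. The estimate missed by 5.2 kcal/mol, too low; that is larger than the card's mean error of 3.2 kcal/mol. At the saddle point, C4-C8 measures 2.09 Å to 2.17 Å in eight of ten of the card's reactions; the estimate, their median, is 2.13 Å, the calculated length 2.15 Å, 0.02 Å apart. The saddle point is late, judged by how far the bond changes have come.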